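Let us put the step on the board and stand back from it: `c1cc(c([c:7]([O-:1])c1Br)Oc1c(cc(Br)cc1OC)Br)Br.C[CH2:6][Br:3]>>[CH2:6](C)[O:1][c:7]1c(Oc2c(OC)cc(Br)cc2Br)c(Br)ccc1Br.[Br-:3]`

The forecaster reasoned that O1 should attack C6 from the rear, and that bromide should leave in the same single step. What happens here is a substitution of halide by an aryloxide. We call the aryloxide on the left the substrate, and its partner is the bromoethane. Reading the drawing, we see O1 on the ring carbon C7, and C6 as the methylene carbon carrying Br3. O1-C6 forms and C6-Br3 breaks.

What did the forecaster make of the oxygen? The forecaster judged it a weak nucleophile. It reasoned that the charge on O1 should spread into its ring. It reasoned that the neighbouring bromine, the second bromine on that ring and the aryloxy group should reduce that charge further. The forecaster argued that the dibrominated second ring should add stabilization. It expected a step only mildly exothermic, with little driving force to draw on.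

The forecaster expected two further costs to raise the barrier. The methyl group on C6 should cost something compared with a methyl halide. The two ortho substituents flanking O1 should cost something as well. The forecaster expected a barrier above that of a simple alkoxide.

And the lengths? The forecaster reasoned that a weak nucleophile and a step close to thermoneutral should stretch C6-Br3 beyond its normal length. It expected the forming O1-C6 bond to remain long beside the ether bond of the product. It guessed one figure for the barrier and one for each of the two lengths.

To the calculation, then: values are gas-phase electronic energy, counted from the complex of the two partners, unless noted. Structures and energies were computed with OrbMol v2, a neural network potential.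

How high is the climb? The calculation gives a barrier of 19.8 kcal/mol. The blind guess of 19.0 kcal/mol for the barrier came out 0.8 kcal/mol too low. A single initial conformer lies behind the barrier.

Now we look at the bonds, and for these GFN2-xTB gave charges and Wiberg bond orders. The saddle point has an O1-C6 bond order of 0.34 at the saddle point and a C6-Br3 bond order of 0.49. Inside the substrate we find a C7-O1 bond order of 1.29. Turning to the three reacting atoms, we write down an angle O1-C6-Br3 of 167° in the transition state. Between the two partners, the substrate has given up charge at the saddle point, and the bromoethane has taken up charge at the transition state.

Let us finish with the lengths, taking the bond that breaks. We write down C6-Br3 measuring 1.97 Å at the path's start, and beside it C6-Br3 measuring 2.54 Å in the transition structure. The forecast of 2.40 Å for C6-Br3 was 0.14 Å too short.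

On the other side of C6 the board carries O1-C6 measuring 1.47 Å in the path's last minimum, and beside it O1-C6 measuring 1.97 Å in the transition structure. The guess of 2.00 Å for O1-C6 ended up 0.03 Å too long. The potential imitates ωB97M-V with def2-TZVPD.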